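Groups at the reacting atoms, as drawn in `C/[N+:9]([O-:8])=[CH:3]/C#N.CS(=O)(=O)[C:5]#[N:7]>>CS(=O)(=O)[C:5]1=[N:7][C@@H:3](C#N)[N:9](C)[O:8]1`: C3 of the nitrone bears one hydrogen and a cyano group, N9 bears a methyl group, O8 is terminal, and C5 of the nitrile bears a methylsulfonyl group. The step drawn here, read from left to right, is a 1,3-dipolar cycloaddition of a nitrone to a nitrile. The nitrone brings the chain C3, N9, O8: C3 is double-bonded to N9, N9 carries the formal plus charge and O8 the formal minus charge. The nitrile brings the triple bond between C5 and N7, and N7 carries no substituent. C5 is joined to the sulfur, which also holds two oxo oxygens and a methyl group. The cyano group on C3 keeps its own carbon-nitrogen triple bond and stands outside the bond changes, as do the sulfonyl group and the methyl group on N9. Two bonds form. C3-N7 joins the nitrone carbon to the nitrile nitrogen, and O8-C5 joins the nitrone oxygen to the nitrile carbon. The oxygen end of the nitrone thus lands on the carbon holding the sulfonyl group, and the cyano-bearing carbon lands on the unsubstituted nitrogen. C3-N9 drops to a single bond. N7-C5 goes from triple to double. At the transition state the reacting atoms C3, N9, O8, C5 and N7 form a ring of five atoms. New in the product is a five-membered ring of O8, C5, N7, C3 and N9; C3 is now a stereocentre bearing hydrogen and the cyano group, C5 keeps the sulfonyl group, and the formal charges on N9 and O8 are gone. Barriers from the separated molecules, in electronic energy, in the gas phase, on geometries optimised at B3LYP-D3(BJ)/def2-SVP. 6.2 kcal/mol at B3LYP-D3(BJ)/def2-SVP, 10.2 kcal/mol at ωB97M-V/def2-TZVP: this step's barrier moves by +4.0 kcal/mol between the two. For that change the class's median is +3.2 kcal/mol over 36 steps computed alike; eight of ten lie between +1.3 kcal/mol and +4.0 kcal/mol; this step lies at the upper edge of that span. The barrier at B3LYP-D3(BJ)/def2-SVP with the class's median added came within 1.9 kcal/mol of the barrier at ωB97M-V/def2-TZVP in eight of ten or more of these steps: allow for as much on a next step of the class. For this step the sum is 9.4 kcal/mol and the barrier at ωB97M-V/def2-TZVP 10.2 kcal/mol: 0.8 kcal/mol apart, within the allowance; taken as it is, the barrier at B3LYP-D3(BJ)/def2-SVP misses that at ωB97M-V/def2-TZVP by 4.0 kcal/mol; this step is itself among the 36 steps counted.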